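Look at the two drawn structures before anything else. The amino member is `C/[N:7]=[N:6]/[C:8](N)=[CH2:9]` and the hydroxy member is `C/[N:7]=[N:6]/[C:8](O)=[CH2:9]`. What do they share? A chain of four reacting atoms, C9, C8, N6 and N7, with a methyl group on N7 and a methylene end at C9. Where does the change sit? On C8, an atom that neither gains nor gives up a bond partner but stands next to C9.

Now follow the closure on the amino member: `C/[N:7]=[N:6]/[C:8](N)=[CH2:9]>>C[N:7]1[N:6]=[C:8](N)[CH2:9]1`. The bond C9-N7 forms, and you get a ring of four atoms in the product. C8-C9 drops to a single bond, C8-N6 rises to a double bond, and N6-N7 drops to a single bond.

What would you guess from the drawings alone? A forecaster who saw only the structures reasoned that C9 should act as the nucleophilic end of the chain. It reasoned that a lone pair on the group at C8 would feed electron density to C9, and that nitrogen should do this more strongly than oxygen. The forecaster argued that the developing double bond C8-N6 would share in that lone pair as well, and that the amino group should again give more. The forecaster therefore expected the amino member to have the lower barrier. It thought the gap would stay a moderate one, since the group was thought to act from one atom away from the new bond.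

A word on conventions: barriers are counted from the minimum at the reactant end of the path; unless something else is named they are given in electronic energy, in the gas phase, at ωB97M-V/def2-TZVP//B3LYP-D3(BJ)/def2-SVP. On the direction of the effect, the blind forecast that the amino member would have the lower barrier holds: the barrier in electronic energy above the minimum at the reactant end of the path at ωB97M-V/def2-TZVP//B3LYP-D3(BJ)/def2-SVP in the gas phase for the amino member, 37.9 kcal/mol, is lower than that for the hydroxy member, 39.6 kcal/mol. Between the two members, the barrier in electronic energy above the minimum at the reactant end of the path at ωB97M-V/def2-TZVP//B3LYP-D3(BJ)/def2-SVP in the gas phase of the hydroxy member lies 1.7 kcal/mol above that of the amino member. The blind forecast of 2.5 kcal/mol for the gap by which the amino member would lie below the other, both barriers taken in electronic energy above the minimum at the reactant end of the path at ωB97M-V/def2-TZVP//B3LYP-D3(BJ)/def2-SVP in the gas phase, came out 0.8 kcal/mol too large, which counts as a hit.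

Now turn to the saddle points themselves. How long is the new bond there? In the optimised structures, C9-N7 at the transition state of the amino member, 2.07 Å, and that bond at the transition state of the hydroxy member, 2.08 Å, are about the same. Where on the path do they lie? The calculation finds that the transition state is central in both members. And where does the step end? Here the reaction energy in electronic energy between the minima at the two ends of the path at ωB97M-V/def2-TZVP//B3LYP-D3(BJ)/def2-SVP in the gas phase for the amino member, 2.2 kcal/mol, and that for the hydroxy member, 2.4 kcal/mol, are about the same.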